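`[CH:5]#[N+:1][CH2-:8].FC(F)(F)[C:6]1=[CH:7]CCCC1>>FC(F)(F)[C@@:6]12CCCC[C@@H:7]1[CH:5]=[N:1][CH2:8]2`

`[CH:5]#[N+:1][CH2-:8].CC[C:6]1=[CH:7]CCCC1>>CC[C@:6]12CCCC[C@H:7]1[CH:5]=[N:1][CH2:8]2`

Read from left to right, both reactions drawn here are of one class: each is a 1,3-dipolar cycloaddition of a nitrile ylide to an alkene.

One group differs between the two structures: the trifluoromethyl member has a trifluoromethyl group on C6 of the alkene, and the ethyl member has an ethyl group on that same atom. Everything else in the drawings is identical. The other partner in both is the nitrile ylide, a three-atom chain: C5 carries one hydrogen and is triple-bonded to N1, which bears the formal positive charge, and N1 is joined to the methylene carbon C8, which bears the formal negative charge. The alkene in both is a cyclohexene, a ring of six carbons with one double bond. That double bond is C7-C6; C7 holds a hydrogen and C6 holds the varied group. Two bonds form: C5-C7 and C8-C6. C7-C6 drops to a single bond, and the triple bond of the ylide is drawn as a double bond in the product. Nothing is drawn as breaking. So the varied group sits directly on a reacting atom, C6, which gains a bond to C8 and ends up with four carbon neighbours. Each product is a bicycle: a five-membered ring holding one nitrogen, fused to the six-membered carbon ring. The new ring runs through C5, N1, C8, C6 and C7.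

Either member's barrier starts from the separated molecules; which barrier is the lower is said only for gaps over 1.0 kcal/mol; the barriers are given in electronic energy, in the gas phase; the geometries come from B3LYP-D3(BJ)/def2-SVP for both levels.

At B3LYP/def2-SVP one finds a barrier of 13.9 kcal/mol for the trifluoromethyl member and of 18.8 kcal/mol for the ethyl member; the trifluoromethyl member's is the lower by 4.9 kcal/mol.

The trifluoromethyl member's barrier stands at 5.5 kcal/mol and the ethyl member's at 10.1 kcal/mol at B3LYP-D3(BJ)/def2-SVP, a gap of 4.6 kcal/mol with the trifluoromethyl member as the lower.

Set against B3LYP/def2-SVP, B3LYP-D3(BJ)/def2-SVP moves the trifluoromethyl member's barrier by -8.4 kcal/mol and the ethyl member's by -8.7 kcal/mol: the gap (the ethyl member's barrier less the trifluoromethyl member's) goes from +4.9 kcal/mol to +4.6 kcal/mol and so moves by 0.3 kcal/mol.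

For the 128 pairs counted in this class, which 130 reactions make up, a barrier's move has a median size of 7.5 kcal/mol, a gap's move one of 0.5 kcal/mol, and eight of ten gaps move by no more than 1.2 kcal/mol; of the 90 pairs with a called gap at B3LYP/def2-SVP the order is the same at B3LYP-D3(BJ)/def2-SVP for 79, the other way round for none and too close to call for 11; this pair is one of those counted.

With a further pair of the class in view, the gap at B3LYP/def2-SVP carries over to B3LYP-D3(BJ)/def2-SVP as it is, within 1.2 kcal/mol in eight cases of ten; a barrier by itself moves by 7.5 kcal/mol in the median, at least twice as far as a gap (0.5 kcal/mol); how true either level is lies outside these numbers.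

With 0.3 kcal/mol, the move of this pair's gap lies within the allowance of 1.2 kcal/mol; the pair's order holds: the trifluoromethyl member has the lower barrier at B3LYP/def2-SVP and at B3LYP-D3(BJ)/def2-SVP.

How often such an estimate holds was counted on some computed cases of the class; for further cases it may hold less often.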